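`CC(=O)[C:4]#[N+:9][S-:1].CC/[CH:2]=[CH:6]/C=O`

Notes for later. An acetyl group sits on C4 in `CC(=O)[C:4]#[N+:9][S-:1]`, and on the other partner, `CC/[CH:2]=[CH:6]/C=O`, an ethyl group sits on C2 and a formyl group on C6, each of those two carbons also carrying one hydrogen. The product side is the single molecule `CC[C@H:2]1[C:4](C(C)=O)=[N:9][S:1][C@@H:6]1C=O`. As drawn, from left to right, this step is a 1,3-dipolar cycloaddition of a nitrile sulfide to an alkene.

On the left, C4 is triply bonded to N9, and N9 is bonded to S1; N9 carries the formal plus charge and S1 the formal minus charge. C2 and C6 share a double bond, drawn E. On the right, the new bond C4-C2 joins the acetyl-bearing carbon to the ethyl-bearing carbon, and the new bond S1-C6 joins the sulfur to the formyl-bearing carbon. These two bonds close a five-membered ring of C2, C4, N9, S1 and C6. No link between two atoms is lost outright: C4-N9 is drawn triple on the left and double on the right, and C2-C6 drops to a single bond. The product carries neither formal charge. The drawing marks C2 and C6 as stereocentres in the product.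

Each reaction energy is taken between the separate, relaxed molecules of the two sides; the two levels differ in how the energy is computed, not in the structures: the geometries are those of B3LYP-D3(BJ)/def2-SVP; the energies are electronic, in the gas phase. This step's reaction energy reads -48.6 kcal/mol at M06-2X/def2-TZVP and -54.4 kcal/mol at ωB97M-V/def2-TZVP, a shift of -5.8 kcal/mol. Over 792 counted steps of this class, the shift has a median of -6.0 kcal/mol, eight of ten from -6.6 kcal/mol to -5.3 kcal/mol; among those counted, this step lies inside that span. For a further step in this class, the class's rule gives that step's reaction energy at ωB97M-V/def2-TZVP as the one at M06-2X/def2-TZVP less 6.0 kcal/mol, allowing 0.7 kcal/mol, as far as that span reaches from the median; the margin tells how well the one level can stand in for the other in this class, not how accurate either is. For this step the rule yields -48.6 kcal/mol less 6.0 kcal/mol, that is -54.6 kcal/mol; the calculation at ωB97M-V/def2-TZVP has -54.4 kcal/mol; the two values lie 0.2 kcal/mol apart, inside the margin.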